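Let us put the step on the board as drawn: `C(n1c(c2c(cccc2)c(-c2cc(c(C)cc2)C)n1)=O)C(=O)NNC(N(C1C=CC=CC=C1)[C:3](=[O:9])[O:6][C:7]([CH3:4])(C)C)=S>>[O:6]=[C:3](N(C1C=CC=CC=C1)C(=S)NNC(=O)Cn1nc(-c2cc(C)c(cc2)C)c2ccccc2c1=O)[OH:9].[C:7](C)(=[CH2:4])C`.

The forecaster pictured O9 reaching back for H4 on a methyl group as O6-C7 breaks. The reaction is a loss of isobutene from a tert-butyl carbamate. On the drawn structures, O9-H4 forms, and O6-C7 and C4-H4 break. C3-O9 becomes a single bond, C3-O6 turns into a double bond, and C7-C4 turns into a double bond.

Now let us follow the argument slowly, with nothing but these drawings in hand. The forecaster reasoned that the tertiary carbon C7 can carry substantial positive charge. Its three carbon substituents should stabilise that charge. O6-C7 should therefore stretch well past a normal single bond, and the forecaster pictured a tight ion pair of a tert-butyl cation and a carboxylate-like fragment. The forecaster expected C4-H4 to be only moderately extended at the saddle point, since O6-C7 should stretch far ahead of the proton transfer.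

For the height of the barrier, the forecaster looked at the nitrogen. The forecaster thought that the thiocarbonyl group competes for the nitrogen lone pair. That competition should make the carbamate behave like an imide-type acyl group. The departing fragment would then be a somewhat better leaving group, and O9 would remain a competent base. The forecaster reasoned that this lowers the barrier modestly. In the gas phase nothing would stabilise the charge separation, so the forecaster expected the barrier to stay up.

We leave the forecast there and turn to the calculation. How high is the climb, and what do the bonds look like at the top?

The origin of both geometries and energies is the neural network potential OrbMol v2. The potential was built to copy ωB97M-V/def2-TZVPD. A small network taught on similar steps at the potential's target DFT level corrected the electronic energies. Gas-phase free energy (Grimme's treatment of low modes, 298 K, 1 atm) is meant, measured from the minimum at the start of the path.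

For this step we find an activation barrier of 29.5 kcal/mol. The blind forecast of 35.0 kcal/mol for the barrier turned out 5.5 kcal/mol too high. Across the step as a whole we have a reaction energy that comes to 9.2 kcal/mol from one end of the path to the other, the products staying together as one complex. A single starting conformer underlies the barrier.

Now the top of the climb, bond by bond. GFN2-xTB supplied the Wiberg bond orders. Around the carbamate carbon and the alkene carbons, the transition state carries a C3-O9 bond order of 1.40 in the transition structure, a C3-O6 bond order of 1.48 and a C7-C4 bond order of 1.37.

What of the bond that forms? O9-H4 comes with an O9-H4 bond order of 0.23. Its length at that point is O9-H4 measuring 1.49 Å in the transition structure. In the product we find O9-H4 at 0.98 Å at the product end of the path.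

And the two bonds that break? We take the bond to C7 on its own. Here the calculation finds an O6-C7 bond order of 0.06 in the transition structure. In length we have O6-C7 at 1.48 Å in the path's first minimum against O6-C7 measuring 2.48 Å in the transition state. The guess of 2.40 Å for O6-C7 proved 0.08 Å too short.

We are left with the carbon-hydrogen bond on the methyl group. The transition state shows a C4-H4 bond order of 0.57. The two structures give a C4-H4 length of 1.09 Å at the start of the path and C4-H4 measuring 1.23 Å at the saddle. The guess of 1.27 Å for C4-H4 lay 0.04 Å too long. A hydrogen bond that is not drawn joins a hydrogen on nitrogen to O6 at all three points. The thermal terms come from the uncorrected potential.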